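Start with the groups around the reacting atoms in `COC(=O)[C@@:1]12[C@H]([N+](=O)[O-])C[C@@H:2]([CH:6]=[CH:4]1)[O:7][C:3]2=O>>COC(=O)[C:1]1=[CH:4][CH:6]=[CH:2]C[C@H]1[N+](=O)[O-].O=[C:3]=[O:7]`. The step drawn here, read from left to right, is a retro-Diels-Alder loss of carbon dioxide from the bicyclic adduct of a 2-pyrone and an alkene. C1 is a bridgehead carbon with no hydrogen: it carries the methyl ester group and is also bonded to the nitro-bearing ring carbon, to the alkene carbon C4 and to the lactone carbonyl carbon C3. The other bridgehead, C2, carries one hydrogen and is bonded to a methylene carbon, to the alkene carbon C6 and to the lactone oxygen O7. Three bridges link C1 and C2: the nitro-bearing carbon with the methylene carbon, the alkene pair C4 and C6, and the lactone pair C3 and O7. C3 also bears a carbonyl oxygen.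

The step takes out the lactone bridge. C1-C3 breaks and C2-O7 breaks, one bond at each bridgehead. O7-C3 rises to a double bond, and with the carbonyl oxygen on C3 this gives `O=C=O`. C4-C6 drops to a single bond, while C1-C4 and C6-C2 each rise to a double bond. The ring left in `COC(=O)[C:1]1=[CH:4][CH:6]=[CH:2]C[C@H]1[N+](=O)[O-]` is six-membered and all carbon. It holds a new diene running from C1 through C4 and C6 to C2: C1 now bears the ester group on its double bond to C4, and C2 is an alkene carbon with one hydrogen, bonded to the methylene carbon.

On geometries from B3LYP-D3(BJ)/def2-SVP throughout: electronic energies in the gas phase, with barriers from the reactant at its lowest located minimum. From B3LYP-D3(BJ)/def2-SVP to ωB97M-V/def2-TZVP this step's barrier goes from 29.9 kcal/mol to 36.4 kcal/mol: by +6.5 kcal/mol. Among the 244 steps of its class computed alike the median move is +6.9 kcal/mol; between +6.3 kcal/mol and +7.3 kcal/mol lie eight of ten: this step lies inside that span. What carries over to a next step computed alike is the barrier at B3LYP-D3(BJ)/def2-SVP plus the class's median, with an allowance of 0.6 kcal/mol, as an estimate of the barrier at ωB97M-V/def2-TZVP: it held in eight of ten or more of these steps. Left as it stands, this step's 29.9 kcal/mol at B3LYP-D3(BJ)/def2-SVP lies 6.5 kcal/mol from its barrier at ωB97M-V/def2-TZVP; once the median is added the distance is 0.4 kcal/mol (the sum: 36.8 kcal/mol): within the allowance. This step belongs to the 244 steps counted.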